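Which carbon of bromoacetylene ends up on sulfur when it adds to this nitrile sulfide? Let us take that slowly and begin with the drawings, because they already tell us a good deal.

The nitrile sulfide is `O=Cc1ccc([C:9]#[N+:7][S-:6])cc1`. C9 carries the aryl ring, and that ring has an aldehyde group at the opposite position. N7 stands between C9 and S6, and S6 carries no substituent at all. The alkyne is `Br[C:4]#[CH:2]`. Its two carbons differ plainly: C4 carries the bromine, and C2 carries the hydrogen. Each end of the nitrile sulfide has to find one alkyne carbon, and a five-membered ring closes. There are two ways to pair those ends, and they make up the fork you are asking about.

The substituted carbon at sulfur path is drawn as `O=Cc1ccc([C:9]#[N+:7][S-:6])cc1.Br[C:4]#[CH:2]>>O=Cc1ccc(-[c:9]2[n:7][s:6][c:4](Br)[cH:2]2)cc1`. Here C9-C2 forms and S6-C4 forms. Its product is `O=Cc1ccc(-c2cc(Br)sn2)cc1`, with the bromine on the ring carbon bonded to sulfur. The substituted carbon at carbon path is drawn as `O=Cc1ccc([C:9]#[N+:7][S-:6])cc1.Br[C:4]#[CH:2]>>O=Cc1ccc(-[c:9]2[n:7][s:6][cH:2][c:4]2Br)cc1`. Here C9-C4 forms and S6-C2 forms. Its product is `O=Cc1ccc(-[c:9]2[n:7][s:6][cH:2][c:4]2Br)cc1`, with the bromine on the ring carbon bonded to C9 and the hydrogen on the ring carbon bonded to sulfur.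

Suppose you had only these drawings. A forecaster who saw just that much worked through the pairing like this. The forecaster reasoned that S6 would be the nucleophilic end of the dipole. It reasoned that C4 would be the more electrophilic alkyne carbon, owing to the inductive pull of bromine. The forecaster thought that joining C9 to C4 would push the bromine against the aryl ring. Bare sulfur should have nothing to press against the bromine. The forecaster expected that the substituted carbon at sulfur path would have the lower barrier.

Now the barriers. Barriers are counted from the separated molecules; unless something else is named they are given in electronic energy, in the gas phase, at ωB97M-V/def2-TZVP//B3LYP-D3(BJ)/def2-SVP. The blind forecast that the substituted carbon at sulfur path would have the lower barrier does not hold: the barrier in electronic energy above the separated molecules at ωB97M-V/def2-TZVP//B3LYP-D3(BJ)/def2-SVP in the gas phase on the substituted carbon at carbon path, 10.9 kcal/mol, and that on the substituted carbon at sulfur path, 11.8 kcal/mol, are about the same.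

Next we can look inside the two saddle points, one at a time. By bond order is meant the Wiberg bond order in the IAO basis, by charge the IAO charge, at B3LYP-D3(BJ)/def2-SVP. Take the pairing of C9 with C2 and S6 with C4, where the optimised structure has 2.32 Å for C9-C2 and 2.78 Å for S6-C4 at the transition state of the substituted carbon at sulfur path. C9-C2 and S6-C4 are about equally far along at the transition state of the substituted carbon at sulfur path. Now take the pairing of C9 with C4 and S6 with C2, where the optimised structure has 2.39 Å for C9-C4 and 2.67 Å for S6-C2 at the transition state of the substituted carbon at carbon path. S6-C2 and C9-C4 are about equally far along at the transition state of the substituted carbon at carbon path. Placing both saddle points along their paths, the transition state is early in both paths.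

What about the charges on the two alkyne carbons? In the pairing of C9 with C2, the calculation has C2 with a charge of -0.25 e at the transition state of the substituted carbon at sulfur path and C4 with a charge of -0.17 e. In the pairing of C9 with C4, it has C4 with a charge of -0.22 e at the transition state of the substituted carbon at carbon path and C2 with a charge of -0.20 e. Turning to the atoms of the nitrile sulfide, the two paths are about the same in the charge on C9 and the charge on S6, all at the transition state.

So where does that leave your question? Put the two barriers side by side once again. The barrier in electronic energy above the separated molecules at ωB97M-V/def2-TZVP//B3LYP-D3(BJ)/def2-SVP in the gas phase of the substituted carbon at sulfur path and that of the substituted carbon at carbon path lie 0.9 kcal/mol apart, which counts as about the same. The substituted carbon at carbon path and the substituted carbon at sulfur path lie too close to name a winner.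

A further pair of barriers belongs beside these: the barrier in electronic energy above the separated molecules at B3LYP-D3(BJ)/def2-SVP in the gas phase on the substituted carbon at carbon path, 7.8 kcal/mol, and that on the substituted carbon at sulfur path, 8.1 kcal/mol, are about the same. Finally, look at the two brominated rings at the close of the paths. For the whole change from the starting molecules to each ring, the reaction energy in electronic energy between the separate, relaxed molecules of the two sides at ωB97M-V/def2-TZVP//B3LYP-D3(BJ)/def2-SVP in the gas phase on the substituted carbon at carbon path, -91.4 kcal/mol, and that on the substituted carbon at sulfur path, -91.9 kcal/mol, are about the same.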